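A: The forecaster reasoned from `O=[N+]([O-])c1cccc(/[CH:7]=[CH:6]\[O:4][CH2:8][CH:5]=[CH2:1])c1>>O=[N+]([O-])c1cccc([C@@H:7]([CH2:1][CH:5]=[CH2:8])[CH:6]=[O:4])c1` that six atoms would reorganise in one cyclic shift.

B: Read me the drawing before the theory. What class of step is this?

A: As drawn, from left to right, this step is a Claisen-type [3,3]-sigmatropic rearrangement of an allyl vinyl or allyl aryl ether, sulfide or amine.

B: And the atoms?

A: O4 links C6 to C8. C7 carries the meta-nitrophenyl ring, and C1 is the methylene end of the allyl part. C7-C1 forms and O4-C8 breaks. C6-O4 and C8-C5 rise to double bonds, and C7-C6 and C5-C1 drop to single bonds. In the drawn product C7 bears the aryl ring, the aldehyde group and the allyl chain.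

B: What part did the forecaster give the aryl ring?

A: It reasoned that the oxygen would pull electron density toward itself as O4-C8 loosened. The forecaster expected some enolate character on O4-C6-C7 and some cationic character on C1-C5-C8. It argued that the aryl group on C7 would stabilise that charge, and that the nitro group would strengthen the effect from its meta position.

B: Was anything set against that help?

A: The forecaster reasoned that C7 would pyramidalise and that the conjugation between alkene and ring would be lost at some cost.

B: Where did that leave the energy?

A: It judged that the polar gain and the lost conjugation would balance. The barrier should stay close to that of the unsubstituted parent.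

B: And the shape of the transition state?

A: It expected a central transition state, with bond making and bond breaking roughly balanced. The forecaster pictured O4-C8 as well stretched and C7-C1 as still long.

B: Now the calculation. How high is the climb, and in what setting?

A: The setting, unless another is named: electronic energy, ωB97M-V/def2-TZVP//B3LYP-D3(BJ)/def2-SVP, the gas phase, with a barrier measured from the minimum at the reactant end of the path.

B: Does a continuum model of acetonitrile move anything?

A: The barrier, counted from the reactant at its lowest located minimum, moves by 0.5 kcal/mol on the way from the gas phase into a conductor-like polarizable continuum model of acetonitrile, at B3LYP-D3(BJ)/def2-SVP, in electronic energy: the two values count as about the same. With the second model, the barrier, counted from the reactant at its lowest located minimum, moves by 0.0 kcal/mol on the way from the gas phase into the SMD (solvation model based on density) continuum model of acetonitrile, at B3LYP-D3(BJ)/def2-SVP, in electronic energy: the two values count as about the same.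

B: And toluene?

A: The barrier, counted from the reactant at its lowest located minimum, moves by 0.3 kcal/mol on the way from the gas phase into a conductor-like polarizable continuum model of toluene, at B3LYP-D3(BJ)/def2-SVP, in electronic energy: the two values count as about the same. With the second model, the barrier, counted from the reactant at its lowest located minimum, moves by 0.1 kcal/mol on the way from the gas phase into the SMD (solvation model based on density) continuum model of toluene, at B3LYP-D3(BJ)/def2-SVP, in electronic energy: the two values count as about the same.

B: What about the choice of functional and basis set?

A: Level after level on the same structures (the saddle point and the minima on both sides, from B3LYP-D3(BJ)/def2-SVP), the barrier in electronic energy above the minimum at the reactant end of the path in the gas phase reads 25.6 kcal/mol at B3LYP-D3(BJ)/def2-SVP, 23.9 kcal/mol at B3LYP-D3(BJ)/6-31G(d), 31.5 kcal/mol at M06-2X/6-311+G(d,p), 28.9 kcal/mol at PBE0-D3(BJ)/def2-SVP and 31.5 kcal/mol at ωB97M-V/def2-TZVP. The blind forecast of 29.0 kcal/mol for the barrier in electronic energy above the minimum at the reactant end of the path at ωB97M-V/def2-TZVP//B3LYP-D3(BJ)/def2-SVP in the gas phase lies 2.5 kcal/mol under the calculated value.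

B: How do the two ends of the path compare?

A: Between them stands a reaction energy of -13.5 kcal/mol at ωB97M-V/def2-TZVP//B3LYP-D3(BJ)/def2-SVP in the gas phase, in electronic energy, between the minima at the two ends of the path.

B: On to the transition state itself. Is it a genuine one?

A: The optimised transition state has a single imaginary frequency of 363i cm-1, and its six reacting atoms lie in a chair.

B: Take the breaking bond.

A: The carbon-oxygen bond starts with an O4-C8 distance of 1.43 Å at the reactant end of the path and stands at an O4-C8 distance of 2.01 Å at the transition state. The forecast of 1.95 Å for O4-C8 is 0.06 Å shorter than the calculated value and counts as a hit.

B: And the forming bond?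

A: The new carbon-carbon contact stands at a C7-C1 distance of 2.46 Å. The forecast of 2.30 Å for C7-C1 is 0.16 Å shorter than the calculated value. The finished bond has a C7-C1 distance of 1.56 Å at the product end of the path.

B: How is the motion over the top shared out?

A: Of the stretching of the two forming and breaking bonds in the imaginary mode, C7-C1 makes up 41%.

B: How far have the bonds come?

A: Bond orders are Wiberg bond orders in the IAO basis and charges are IAO charges, at B3LYP-D3(BJ)/def2-SVP. The transition state carries a bond order of 0.25 for C7-C1 at the transition state and a bond order of 0.37 for O4-C8. Along O4, C6 and C7 it has a bond order of 1.43 for C6-O4 and a bond order of 1.43 for C7-C6. Along C8, C5 and C1 it has a bond order of 1.41 for C8-C5 and a bond order of 1.55 for C5-C1.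

B: And as progress along the path?

A: C7-C1 has made 26% of its change in bond order, and O4-C8 has made 60% of its change in bond order. Bond breaking thus runs ahead of bond making, whereas the forecaster expected a rough balance. The two forming and breaking bonds have made 43% of their change in bond order on average. The blind forecast that the transition state would be central holds: the saddle point is central.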